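In `C[C:5]#[N+:6][CH2-:3].COC[C:7](C)=[CH2:8]>>COC[C@:7]1(C)[C:5](C)=[N:6][CH2:3][CH2:8]1`, a methyl group sits on C5 of the nitrile ylide, C7 of the alkene carries a methyl and a methoxymethyl group, C8 is the terminal methylene carbon of the alkene, and C3 is the methylene end of the ylide. The step drawn here, read from left to right, is a 1,3-dipolar cycloaddition of a nitrile ylide to an alkene.

The ylide `[CH2-:3][N+:6]#[C:5]C` bears a formal positive charge on N6 and a formal negative charge on C3, with a triple bond between N6 and C5. The alkene `[CH2:8]=[C:7](C)COC` has its double bond between C7 and C8. The product `COC[C@@:7]1(C)[CH2:8][CH2:3][N:6]=[C:5]1C` is one molecule with a five-membered ring of four carbons and one nitrogen, and it carries no formal charge. Two bonds are new on the product side: C5-C7 forms between the nitrile carbon and the substituted alkene carbon, and C3-C8 forms between the two methylene ends. C7-C8 drops to a single bond. The triple bond of the ylide stands as a carbon-nitrogen double bond in the product. No pair of atoms bonded on the reactant side is parted on the product side. C7 is a quaternary stereocentre in the product, drawn with one configuration.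

Energies, geometries and harmonic frequencies alike come from B3LYP-D3(BJ)/def2-SVP, gas phase; the two reaction energies told here are taken between the separate, relaxed molecules of the two sides, as the product side's energy less the reactant side's; throughout this class two molecules become one; each species counts as an ideal gas at 1 atm, 298.15 K. This step's reaction energy: -71.2 kcal/mol in electronic energy, -51.2 kcal/mol in free energy; the correction is +20.0 kcal/mol. By itself the entropy term is +15.6 kcal/mol: of two molecules' translation and rotation only one molecule's is left in the product; zero-point energy and thermal enthalpy make up the other +4.4 kcal/mol of the correction. Leaving the class aside and counting all 22,021 computed steps in which two molecules become one, none larger than 28 non-hydrogen atoms, around a median of +18.1 kcal/mol, four in five of the corrections lie from +16.1 kcal/mol to +19.7 kcal/mol; for a similar step of a class not counted here: add 18.1 kcal/mol to its electronic reaction energy; margin 2.0 kcal/mol. The margin is too narrow for some kinds of joining, though, whose correction is only about 15 kcal/mol. For the 262 steps counted in this class alone the correction has a median of +19.4 kcal/mol and spans +18.3 kcal/mol to +20.3 kcal/mol in four cases of five; this step lies inside that range. With the class known, add 19.4 kcal/mol to a further step's electronic reaction energy to get the one in free energy, with a margin of 1.1 kcal/mol, as far as that range reaches from the median; the two margins come from how far the corrections scatter; the error of the level itself is in neither. For this step the coarser estimate is -53.1 kcal/mol, the computed value -51.2 kcal/mol: 1.9 kcal/mol away, inside the coarser rule's margin of 2.0 kcal/mol. With the class's median instead, -71.2 kcal/mol plus 19.4 kcal/mol makes -51.8 kcal/mol, 0.6 kcal/mol away from the computed -51.2 kcal/mol, inside the class's margin of 1.1 kcal/mol; here the class's rule comes nearer.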